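How high is the barrier for this step? Drawing first, then the numbers.

`[Rh+2:2]<-1<-2<-3<-4(<-[n:4]5c(-c6nc(o[cH:3]6)C)nc(Nc6cc(Cl)ccc6F)cc5C)(<-[c]5(C)[c]1(C)[c-]2(C)[c]4(C)[c]35C)[O:6]C(=[O:1])C(C)(C)C>>[Rh+2:2]<-1<-2<-3<-45(<-[O:6]=C([OH:1])C(C)(C)C)(<-[n:4]6c(cc(nc6-c6nc(C)o[c:3]65)Nc5c(ccc(c5)Cl)F)C)<-[c-]5(C)[c]1([c]4(C)[c]3(C)[c]52C)C`

What happens here is a carbon-hydrogen cleavage at rhodium in which a bound carboxylate takes the hydrogen. As drawn, Rh2-C3 and H3-O1 form, and C3-H3 breaks. The source of both geometries and energies is a neural network potential, OrbMol v2. Going round the metal in my notes: N4 of a pyrimidine ring sits on Rh2, and that pyrimidine carries an oxazole ring on the carbon beside N4. In the oxazole, C3 bears H3 and lies next to the ring oxygen. The pyrimidine also carries a methyl group and an amino group leading to a phenyl ring with chlorine and fluorine on it. In the starting complex Rh2 bears pentamethylcyclopentadienyl and pivalate. O6 is the atom holding the carboxylate on the metal, and O1 is the atom waiting for H3. At the start C3 is within reach of Rh2, a contact that is not drawn. The start is the form with one arm of the carboxylate free, and the cost of reaching it from the chelate is not counted. The system is a singly charged cation, taken without a counterion. In the end drawing the acid stays on the metal through O6, and a new ring runs through Rh2, N4 and C3.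

Here is the blind forecast; it saw the structures, the kind of step and a remark on the starting form, and no number. The forecaster pictured a cationic, electron-poor rhodium centre, with the unattached carboxylate oxygen as a strongly basic internal base. With the substrate anchored and already in place, it judged that little reorganisation was needed and that the entropy of approach played no part in an electronic barrier. It took the hydrogen on the ring carbon beside oxygen to be unusually acidic, the growing carbanion being stabilised by that oxygen and the electron-poor heteroaryl system. The closing metallacycle looked almost free of strain to it, the tert-butyl group seemed to add a little basicity without obstructing the proton transfer, and the ring methyls pressing on the pyrimidine methyl seemed to cost a little, which led it to a moderate barrier. It pictured a fairly synchronous saddle with metal-carbon bonding well advanced. For the overall energy it weighed the strong metal-aryl bond and the acid retained through its carbonyl oxygen against the lost metal-carboxylate ion pairing, and it settled on mild exothermicity.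

Now the calculation. OrbMol v2 aims to copy ωB97M-V/def2-TZVPD, and a small network trained at this level on like steps corrected its electronic energies. Okay, energies first, geometry after. Counting starts at the first minimum, in gas-phase electronic energy. The calculation yields an 8.7 kcal/mol barrier. One starting conformer lies behind the barrier. The forecast of 12.0 kcal/mol for the barrier ended up 3.3 kcal/mol too high. The second minimum sits 5.1 kcal/mol below the first. The profile also lists 13.8 kcal/mol for the reverse step. For end minus start the forecast was -5.0 kcal/mol, 0.1 kcal/mol too high. Zero-point energy is missing from the electronic energies, while a hydrogen moves in this step.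

On to the atoms that actually move. Rh2-C3 passes from 2.52 Å in the first minimum to 2.20 Å at the saddle and to 2.01 Å in the second minimum. For Rh2-C3 at the transition state the guess, 2.20 Å, equals what was computed. C3-H3 is 1.08 Å in the first minimum and 1.33 Å at the saddle. On C3-H3 at the saddle point the forecaster named 1.35 Å, which is 0.02 Å too long. At the saddle point H3-O1 is 1.28 Å, in the second minimum 0.98 Å. The angle C3-H3-O1 measures 174° in the transition structure. Around the metal, the last entries for my notes. At the transition state the angle N4-Rh2-C3 is 78°, in the second minimum 77°. The angle O6-Rh2-C3 is 95° in the transition structure. In the first minimum Rh2-O6 is 2.06 Å, at the saddle point 2.10 Å, in the second minimum 2.18 Å. Just this step of the cycle was calculated.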